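Student: When these two molecules join into a bicyclic product, what does the path between them look like?

Tutor: Let us begin with the drawings. The first partner is `Fc1ccc([C:4]#[N+:9][CH2-:5])cc1`. It holds a chain of three atoms, C4, N9 and C5. C4 bears the fluorophenyl ring and is drawn with a triple bond to N9, which carries the formal positive charge. C5 is a methylene end with the formal negative charge, and nothing but its hydrogens besides N9. The second partner is `C1[CH:2]=[CH:1]1`, a ring of three carbons in which C1 and C2 share the double bond and the remaining carbon is a methylene group bridging them.

Now the product, `Fc1ccc([C:4]2=[N:9][CH2:5][C@H:1]3C[C@@H:2]23)cc1`. C4 is joined to C2 and C5 is joined to C1, so a ring of five atoms has closed, and it shares one edge with the three-membered ring that was there from the start. Two bonds form: C4-C2 is a new bond, and C5-C1 is a new bond. The bond C2-C1 drops to a single bond. The formal charges on N9 and C5 are gone in the drawing, and C4 keeps a double bond to N9.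

The drawings leave several things open. Where on the path does the transition state lie? How high is it? Which of the two new bonds has come further there? Does the path run through one stage or through several?

To follow the path we need two conventions. On the energies: unless something else is named, an energy here is an electronic energy at B3LYP-D3(BJ)/def2-SVP in the gas phase, and a barrier is counted from the complex of the two partners. On the electronic measures: the charges are IAO charges and the bond orders are of Wiberg's kind, in the IAO basis.

Start at the reactant end and look at the two carbon-carbon gaps that have to close. In the calculation, at 2% of the stretch of the path in which the bonds change the electronic energy at B3LYP-D3(BJ)/def2-SVP in the gas phase is 1.8 kcal/mol above the complex of the two partners, with C4-C2 at 2.71 Å (bond order 0.08), C5-C1 at 2.90 Å (0.07).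

Next comes the saddle point itself. As for its place, the transition state lies at 23% of the stretch of the path in which the bonds change. Judged by how far the bond changes have come, the transition state is early. Its height comes out as a 3.0 kcal/mol barrier in electronic energy above the complex of the two partners at B3LYP-D3(BJ)/def2-SVP in the gas phase. On the same geometry, the second method gives a 4.7 kcal/mol barrier in electronic energy above the complex of the two partners at ωB97M-V/def2-TZVP//B3LYP-D3(BJ)/def2-SVP in the gas phase.

What about the two new bonds at that point? Computed bond orders say that C4-C2 and C5-C1 are about equally far along at the transition state. And on the number of stages, the path has a single stage.

Beyond the saddle point, keep your eye on the same two gaps and on the energy, now toward the product end of the stretch. There, at 77% of the stretch of the path in which the bonds change the electronic energy at B3LYP-D3(BJ)/def2-SVP in the gas phase is 43.5 kcal/mol below the complex of the two partners, with C4-C2 at 2.00 Å (bond order 0.79), C5-C1 at 1.82 Å (0.87).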